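Groups to begin with, on the step as drawn: `CC[C:3](=[O:8])[CH-:7][N+:6]#[C:4]C#N>>CC[c:3]1[o:8][c:4](C#N)[n:6][cH:7]1`. C3 carries the ethyl group and a double bond to O8. Its other neighbour is C7, which has one hydrogen and the formal negative charge. C7 is bonded on to N6, which has the formal positive charge and a triple bond to C4, and C4 carries the cyano group. So the chain runs O8, C3, C7, N6, C4, and its two ends are the atoms that meet. On the right these five atoms make a five-membered ring, with the ethyl group still on C3, the cyano group still on C4 and the hydrogen still on C7. The new bond is C4-O8, and the product as drawn carries no formal charges. The step drawn here, read from left to right, is a ring closure of a C-acyl nitrile ylide to an oxazole.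

Questions for these notes: how high is the saddle point above the reactant, and what does the reaction energy come to? And how far do the two numbers differ from level to level?

The saddle point and the minima on both sides were optimised at B3LYP-D3(BJ)/def2-SVP, and every other level below is a single point on those geometries. The level is B3LYP-D3(BJ)/def2-SVP in the gas phase, the energies are given in electronic energy and a barrier is counted from the reactant at its lowest located minimum, unless something else is named. On that footing the step has a barrier of 2.1 kcal/mol at B3LYP-D3(BJ)/def2-SVP in the gas phase, in electronic energy, above the reactant at its lowest located minimum. The reaction as a whole comes with a reaction energy of -39.9 kcal/mol at B3LYP-D3(BJ)/def2-SVP in the gas phase, in electronic energy, between the reactant and the product, each at its lowest located minimum. These two are my reference for each shift below.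

Next the basis set stays and the level changes to B3LYP/def2-SVP. The calculation puts the step at a barrier of 2.7 kcal/mol at B3LYP/def2-SVP//B3LYP-D3(BJ)/def2-SVP in the gas phase, in electronic energy, above the reactant at its lowest located minimum. The reaction shows a reaction energy of -39.5 kcal/mol at B3LYP/def2-SVP//B3LYP-D3(BJ)/def2-SVP in the gas phase, in electronic energy, between the reactant and the product, each at its lowest located minimum. Set against B3LYP-D3(BJ)/def2-SVP, B3LYP/def2-SVP//B3LYP-D3(BJ)/def2-SVP moves the barrier, counted from the reactant at its lowest located minimum, by 0.6 kcal/mol: the two values count as about the same; both barriers are in electronic energy in the gas phase.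

Then another basis set, taken in two versions: B3LYP/6-31G(d), then B3LYP-D3(BJ)/6-31G(d). The step now has a barrier of 1.8 kcal/mol at B3LYP/6-31G(d)//B3LYP-D3(BJ)/def2-SVP in the gas phase, in electronic energy, above the reactant at its lowest located minimum. For the reaction there is a reaction energy of -42.1 kcal/mol at B3LYP/6-31G(d)//B3LYP-D3(BJ)/def2-SVP in the gas phase, in electronic energy, between the reactant and the product, each at its lowest located minimum. Set against B3LYP-D3(BJ)/def2-SVP, B3LYP/6-31G(d)//B3LYP-D3(BJ)/def2-SVP moves the barrier, counted from the reactant at its lowest located minimum, by 0.3 kcal/mol: the two values count as about the same; both barriers are in electronic energy in the gas phase. In the second version the step comes with a barrier of 1.2 kcal/mol at B3LYP-D3(BJ)/6-31G(d)//B3LYP-D3(BJ)/def2-SVP in the gas phase, in electronic energy, above the reactant at its lowest located minimum. The reaction has a reaction energy of -42.6 kcal/mol at B3LYP-D3(BJ)/6-31G(d)//B3LYP-D3(BJ)/def2-SVP in the gas phase, in electronic energy, between the reactant and the product, each at its lowest located minimum. Set against B3LYP-D3(BJ)/def2-SVP, B3LYP-D3(BJ)/6-31G(d)//B3LYP-D3(BJ)/def2-SVP moves the barrier, counted from the reactant at its lowest located minimum, by 0.9 kcal/mol: the two values count as about the same; both barriers are in electronic energy in the gas phase.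

Two levels remain, both on a third basis set. Taking B3LYP-D3(BJ)/def2-TZVP, the step has a barrier of 2.0 kcal/mol at B3LYP-D3(BJ)/def2-TZVP//B3LYP-D3(BJ)/def2-SVP in the gas phase, in electronic energy, above the reactant at its lowest located minimum. The reaction comes with a reaction energy of -39.2 kcal/mol at B3LYP-D3(BJ)/def2-TZVP//B3LYP-D3(BJ)/def2-SVP in the gas phase, in electronic energy, between the reactant and the product, each at its lowest located minimum. Set against B3LYP-D3(BJ)/def2-SVP, B3LYP-D3(BJ)/def2-TZVP//B3LYP-D3(BJ)/def2-SVP moves the barrier, counted from the reactant at its lowest located minimum, by 0.1 kcal/mol: the two values count as about the same; both barriers are in electronic energy in the gas phase.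

A different functional on that basis set finishes the round, and here the step has a barrier of 2.5 kcal/mol at ωB97X-D/def2-TZVP//B3LYP-D3(BJ)/def2-SVP in the gas phase, in electronic energy, above the reactant at its lowest located minimum. For the reaction the entry is a reaction energy of -48.0 kcal/mol at ωB97X-D/def2-TZVP//B3LYP-D3(BJ)/def2-SVP in the gas phase, in electronic energy, between the reactant and the product, each at its lowest located minimum. Set against B3LYP-D3(BJ)/def2-SVP, ωB97X-D/def2-TZVP//B3LYP-D3(BJ)/def2-SVP moves the barrier, counted from the reactant at its lowest located minimum, by 0.4 kcal/mol: the two values count as about the same; both barriers are in electronic energy in the gas phase.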